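The forecaster saw the structures, the bonds that change, the level, the medium and what was asked. It saw no number of the calculation. I start where it started, with the drawing. The step is this: `C[CH:6]=[N+:3]=[N-:7].c1ccc(C[C:9]#[CH:4])nc1>>C[C@H:6]1[N:3]=[N:7][C:9](Cc2ccccn2)=[CH:4]1`. As drawn, from left to right, this step is a 1,3-dipolar cycloaddition of a diazo compound to an alkyne. Partner A is `C[CH:6]=[N+:3]=[N-:7]`, which bears N3, C6 and N7, and partner B is `[CH:4]#[C:9]Cc1ccccn1`, which bears C4 and C9.

I read the labels. C6 carries a methyl group and is bonded to N3. N3 is bonded to N7, the end of the chain. C4 is the terminal alkyne carbon and carries a hydrogen. C9 is the internal alkyne carbon and carries the pyridylmethyl group. Two bonds form: C6-C4 and N7-C9. The ring that closes holds five atoms: C6, N3, N7, C9 and C4. C6-N3 drops to a single bond. In the product C4-C9 is drawn double. That is all the drawing gives me.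

Now the forecaster's line. It reasoned that the contact between C6 and C4 would be the dominant orbital contact. It expected C4, with no substituent, to be open to approach. It thought that the pyridylmethyl group on C9 would resist the approach of N7. The forecaster concluded that C6-C4 should be noticeably the shorter forming bond at the transition state.

Next, the height. The forecaster judged that the methyl group on C6 would help a little. It reasoned that the alkyne lacked any conjugated withdrawing group. It expected a barrier with no help from the alkyne, counted from a weakly bound complex. It assumed that the complex had already paid much of the cost of bringing the partners together, and that the residual loss of freedom would still count.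

Last, the look of the saddle point. Both new bonds should still be long there, and the forecaster expected the alkyne to be barely bent. It concluded that the transition state should be early.

That is the whole forecast. I set it down and turn to the calculation.

I take the geometry. On the carbon side the optimised saddle point has C6-C4 measuring 2.22 Å at the transition state. The forecast of 2.22 Å for C6-C4 proved exactly right, which counts as a hit. On the nitrogen side the optimised structure has N7-C9 measuring 2.39 Å. The forecast of 2.62 Å for N7-C9 proved 0.23 Å too long. For scale I note C6-C4 measuring 1.49 Å at the product end of the path and N7-C9 measuring 1.44 Å.

How far have the bonds come? Charges are IAO charges and bond orders are Wiberg bond orders in the IAO basis, at B3LYP-D3(BJ)/def2-SVP. The new contacts stand at a C6-C4 bond order of 0.31 at the transition state and an N7-C9 bond order of 0.22. The bonds of the partners carry a C6-N3 bond order of 1.31, a C4-C9 bond order of 2.57 and an N3-N7 bond order of 2.29. C6-C4 has covered 30% of the way to its product bond order, and N7-C9 has covered 21% of the way to its product bond order. The two forming bonds have made 25% of their change in bond order on average. The blind forecast that the transition state would be early holds: this is an early transition state.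

Now the energies. Unless the sentence names something else, read every energy as free energy (harmonic, 1 M) at B3LYP-D3(BJ)/def2-TZVP on geometries from B3LYP-D3(BJ)/def2-SVP in the gas phase and every barrier as measured from the complex of the two partners. I want the cost of bending the partners. The electronic distortion energy of partner B at B3LYP-D3(BJ)/def2-SVP in the gas phase, 8.4 kcal/mol, is smaller than that of partner A, 15.5 kcal/mol. The whole step has a reaction energy that comes to -39.7 kcal/mol between the minima at the two ends of the path, in free energy (harmonic, 1 M) at B3LYP-D3(BJ)/def2-TZVP//B3LYP-D3(BJ)/def2-SVP in the gas phase.

One height remains: the free-energy barrier. On the geometries optimised at B3LYP-D3(BJ)/def2-SVP, the saddle point's and those of the minima on both sides, the barrier in free energy (harmonic, 1 M) above the complex of the two partners in the gas phase comes to 19.6 kcal/mol at B3LYP-D3(BJ)/def2-SVP, 20.4 kcal/mol at B3LYP/6-31G(d), 18.1 kcal/mol at B3LYP-D3(BJ)/6-31G(d), 23.3 kcal/mol at ωB97X-D/def2-TZVP and 20.5 kcal/mol at B3LYP-D3(BJ)/def2-TZVP. The blind forecast of 22.0 kcal/mol for the barrier in free energy (harmonic, 1 M) above the complex of the two partners at B3LYP-D3(BJ)/def2-TZVP//B3LYP-D3(BJ)/def2-SVP in the gas phase proved 1.5 kcal/mol too high, which counts as a hit. For steps of this kind the more reliable ωB97M-V/def2-TZVP puts the reaction energy about 8 kcal/mol lower than B3LYP-D3(BJ)/def2-TZVP does, which would make it about -48 kcal/mol in free energy for this step.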